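One partner, `CC/[CH:5]=[N+:2](/C)[O-:7]`, carries an ethyl group and a hydrogen on C5, and C5 is double-bonded to N2. N2 bears a methyl group and O7; as drawn, N2 holds the formal positive charge and O7 the negative one. The other partner, `C/[CH:3]=[CH:6]/CC#N`, has its double bond between C3 and C6. C3 bears a methyl group and a hydrogen, while C6 bears a hydrogen and a cyanomethyl group. The cyano group at the end of that side chain is untouched in the drawing.

The step as drawn is `CC/[CH:5]=[N+:2](/C)[O-:7].C/[CH:3]=[CH:6]/CC#N>>CC[C@H:5]1[N:2](C)[O:7][C@@H:3](C)[C@@H:6]1CC#N`.

As drawn, from left to right, this step is a 1,3-dipolar cycloaddition of a nitrone to an alkene.

Reading the two sides against each other, C5 gains a bond to C6 and O7 gains a bond to C3, so two bonds form: C5-C6 and O7-C3. C5-N2 drops to a single bond, and C6-C3 drops to a single bond. N2-O7 is drawn single on both sides. The product as drawn holds a ring of five atoms, C5, N2, O7, C3 and C6, and each group stays on its atom. Neither N2 nor O7 bears a formal charge in that product, and C5, C3 and C6 each carry a stereo mark there.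

Along the path followed here, the transition state is exo, with the methyl group on C3 as the reference group, and the reacting atoms form a ring of five atoms.

The setting, unless another is named: electronic energy, B3LYP-D3(BJ)/def2-SVP, the gas phase, with a barrier measured from the complex of the two partners. The bond orders are of Wiberg's kind, in the IAO basis and the charges are IAO charges. The atoms to watch along the path are the pairs C5, C6 and O7, C3.

1% into the stretch of the path in which the bonds change, the electronic energy at B3LYP-D3(BJ)/def2-SVP in the gas phase stands at 6.9 kcal/mol above the complex of the two partners; C5-C6 is 2.75 Å long (bond order 0.05), O7-C3 is 2.55 Å long (0.06).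

Where does the transition state lie? The transition state comes at 50% of the stretch of the path in which the bonds change.

How far have the forming bonds come in bond order there? The two forming bonds have made 40% of their change in bond order at the transition state, on average: by that measure (under 40% early, over 60% late) it is central; where it lies on the way, in per cent of the stretch, is another measure.

How high is that saddle point? The calculation gives a barrier that comes to 18.1 kcal/mol above the complex of the two partners, in electronic energy at B3LYP-D3(BJ)/def2-SVP in the gas phase. Beside it stands a barrier that comes to 21.3 kcal/mol above the complex of the two partners, in electronic energy at ωB97M-V/def2-TZVP//B3LYP-D3(BJ)/def2-SVP in the gas phase. The path has a single stage.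

What do C5-C6 and O7-C3 look like near the close of the stretch? 99% into the stretch of the path in which the bonds change, the electronic energy at B3LYP-D3(BJ)/def2-SVP in the gas phase stands at 11.0 kcal/mol below the complex of the two partners; C5-C6 is 1.62 Å long (bond order 0.93), O7-C3 is 1.55 Å long (0.87). The point at 99% of that stretch is not the path's end: its energy stands 8.7 kcal/mol above the minimum at the product end of the path. The step has a reaction energy that comes to -19.7 kcal/mol between the minima at the two ends of the path, in electronic energy at B3LYP-D3(BJ)/def2-SVP in the gas phase.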